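In the reaction `[CH:2]#[N+:1][S-:5].C=CC(=O)[CH:8]=[CH2:4]>>C=CC(=O)[C@H:8]1[CH:2]=[N:1][S:5][CH2:4]1`, a carbonyl group sits directly on C8, and the carbonyl carbon also bears a second vinyl group. C8 itself carries one hydrogen and is doubly bonded to C4, a methylene end with two hydrogens. On the other reactant, C2 carries one hydrogen and is triply bonded to N1. N1 bears a formal positive charge, and S5, bonded to N1, bears a formal negative charge; neither of these two atoms carries a hydrogen. C2 and S5 are the two ends of the chain C2, N1, S5, and C8 and C4 are the two ends of a double bond, so each end of the chain meets one end of the double bond. Read across the arrow, two bonds form, C2-C8 and S5-C4. C8-C4 drops to a single bond, and C2-N1, drawn triple on the left, stands as a double bond on the right. The carbonyl group, which bears the second vinyl group, stands on C8 on both sides of the arrow, and C8 is drawn as a stereocentre on the right. The product as drawn holds a five-membered ring with one sulfur, one nitrogen and three carbons.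

The step drawn here, read from left to right, is a 1,3-dipolar cycloaddition of a nitrile sulfide to an alkene.

Unless something else is named, an energy here is an electronic energy at B3LYP-D3(BJ)/def2-SVP in the gas phase, and a barrier is counted from the complex of the two partners, and the charges are IAO charges and the bond orders are of Wiberg's kind, in the IAO basis. How long are C2-C8 and S5-C4 on the climb? 2% into the stretch of the path in which the bonds change, the electronic energy at B3LYP-D3(BJ)/def2-SVP in the gas phase stands at 2.4 kcal/mol above the complex of the two partners; C2-C8 is 2.81 Å long (bond order 0.04), S5-C4 is 2.92 Å long (0.10). Where does the transition state lie on this path? The transition state lies at 37% of the stretch of the path in which the bonds change, and judged by how far the bond changes have come, the transition state is early. How high is that transition state? The climb to it comes out as a barrier in electronic energy above the complex of the two partners at B3LYP-D3(BJ)/def2-SVP in the gas phase that comes to 6.6 kcal/mol, and beside it stands a barrier in electronic energy above the complex of the two partners at ωB97M-V/def2-TZVP//B3LYP-D3(BJ)/def2-SVP in the gas phase that comes to 8.9 kcal/mol. The shape there is s-cis, with the oxygen of the non-reacting carbonyl group on the same side of its bond to C8 as the double bond C8-C4. The path has a single stage. What bond orders do C2-C8 and S5-C4 reach on the descent? 75% into the stretch of the path in which the bonds change, the electronic energy at B3LYP-D3(BJ)/def2-SVP in the gas phase stands at 10.9 kcal/mol below the complex of the two partners; C2-C8 is 1.82 Å long (bond order 0.75), S5-C4 is 2.33 Å long (0.75). The point at 75% of that stretch is not the path's end: its energy stands 27.8 kcal/mol above the minimum at the product end of the path. The step has a -38.7 kcal/mol reaction energy in electronic energy between the minima at the two ends of the path at B3LYP-D3(BJ)/def2-SVP in the gas phase. On the same geometries the more reliable ωB97M-V/def2-TZVP gives this step a reaction energy of -47.5 kcal/mol.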